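I start with the groups as drawn. The diene is `Cl/[CH:3]=[CH:4]/[CH:1]=[CH2:5]`. Its end carbon C3 carries a chlorine. Its other end, C5, is a bare methylene end. C4 and C1 lie between them, with one hydrogen each. The dienophile is `COC(=O)[C:9](Cl)=[CH2:6]`. C9 carries a chlorine and the ester group. C6 is a bare methylene end.

Now the fork. The ends can pair in two ways. In the ortho pairing, C5-C6 forms and C3-C9 forms. In the meta pairing, C5-C9 forms and C3-C6 forms. Whichever pairing I take, the rest of the bookkeeping is the same. C1-C4 rises to a double bond. C5-C1 drops to a single bond. C4-C3 drops to a single bond. C6-C9 drops to a single bond.

Each pairing comes in an endo and an exo form. That gives four paths. In all four the ester carbonyl group is s-cis to the reacting double bond beside it, and the reacting atoms form a ring of six atoms at the transition state. The endo ortho path runs `Cl/[CH:3]=[CH:4]/[CH:1]=[CH2:5].COC(=O)[C:9](Cl)=[CH2:6]>>COC(=O)[C@:9]1(Cl)[C@H:3](Cl)[CH:4]=[CH:1][CH2:5][CH2:6]1`. The exo ortho path ends in `COC(=O)[C@]1(Cl)CCC=C[C@H]1Cl`, the endo meta path in `COC(=O)[C@@]1(Cl)CC=C[C@@H](Cl)C1` and the exo meta path in `COC(=O)[C@@]1(Cl)CC=C[C@H](Cl)C1`.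

What would one guess from these groups alone? The forecaster reasoned that the chlorine on C3 would polarise the diene and leave C5 as the more nucleophilic end. The forecaster reasoned that the ester group and chlorine on C9 would pull density from C6 and make it the more electrophilic end. The forecaster expected that the best orbital match would be a bond from C5 to C6. It thought that the ortho paths should sit below the meta paths. It judged that the join between the two substituted carbons would matter less than that match. Within each pairing the forecaster expected that endo would beat exo. It thought that the margin should be smaller in the meta pairing. The forecaster expected that the barriers would rise from endo ortho through endo meta and exo ortho to exo meta.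

What follows is electronic energy at ωB97M-V/def2-TZVP on geometries from B3LYP-D3(BJ)/def2-SVP in the gas phase wherever nothing else is named, with each barrier counted from the separated molecules. The blind forecast that the barriers would rise in the order the endo ortho path, the endo meta path, the exo ortho path and the exo meta path does not hold: in rising order of the barrier in electronic energy above the separated molecules at ωB97M-V/def2-TZVP//B3LYP-D3(BJ)/def2-SVP in the gas phase: the endo ortho path, 16.3 kcal/mol, and the exo ortho path, 16.4 kcal/mol, about the same; the endo meta path, 17.8 kcal/mol, and the exo meta path, 18.3 kcal/mol, about the same.

I walk each path to its transition state now. How far have the bonds come? The charges are IAO charges and the bond orders are of Wiberg's kind, in the IAO basis, at B3LYP-D3(BJ)/def2-SVP. The transition state is early in all four paths.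

I take the ortho pairing. I measure C5-C6 at 1.99 Å and C3-C9 at 2.67 Å at the transition state of the endo ortho path. At the transition state of the endo ortho path, C3-C9 is less advanced than C5-C6. The exo form comes next. I measure C5-C6 at 2.01 Å and C3-C9 at 2.62 Å at the transition state of the exo ortho path. C5-C6 is further along than C3-C9 at the transition state of the exo ortho path.

I switch to the meta pairing. I measure C5-C9 at 2.42 Å and C3-C6 at 2.09 Å at the transition state of the endo meta path. C3-C6 is further along than C5-C9 at the transition state of the endo meta path. The exo form comes next. C5-C9 at the transition state of the exo meta path, 2.41 Å, is longer than C3-C6, 2.11 Å.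

Now I set the barriers side by side, each rival against the endo ortho path. The barrier in electronic energy above the separated molecules at ωB97M-V/def2-TZVP//B3LYP-D3(BJ)/def2-SVP in the gas phase of the endo ortho path lies 1.5 kcal/mol below that of the endo meta path. The exo meta path is the next rival. The barrier in electronic energy above the separated molecules at ωB97M-V/def2-TZVP//B3LYP-D3(BJ)/def2-SVP in the gas phase of the endo ortho path lies 2.0 kcal/mol below that of the exo meta path. The ortho pair remains. The barrier in electronic energy above the separated molecules at ωB97M-V/def2-TZVP//B3LYP-D3(BJ)/def2-SVP in the gas phase of the endo ortho path and that of the exo ortho path lie 0.1 kcal/mol apart, which counts as about the same. I commit to that and go no further: the endo ortho path and the exo ortho path lie too close to name a winner. Across all four paths I note a range of 2.0 kcal/mol between the lowest and the highest value of the barrier in electronic energy above the separated molecules at ωB97M-V/def2-TZVP//B3LYP-D3(BJ)/def2-SVP in the gas phase in the series.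

I want a second set of barriers beside these. It holds a 7.6 kcal/mol barrier in electronic energy above the separated molecules at B3LYP-D3(BJ)/def2-SVP in the gas phase on the endo ortho path and an 8.2 kcal/mol barrier in electronic energy above the separated molecules at B3LYP-D3(BJ)/def2-SVP in the gas phase on the exo ortho path. It also holds a 10.6 kcal/mol barrier in electronic energy above the separated molecules at B3LYP-D3(BJ)/def2-SVP in the gas phase on the endo meta path and an 11.6 kcal/mol barrier in electronic energy above the separated molecules at B3LYP-D3(BJ)/def2-SVP in the gas phase on the exo meta path.

What about the far side of each path? I line up the four products. In rising order of the reaction energy in electronic energy between the separate, relaxed molecules of the two sides at ωB97M-V/def2-TZVP//B3LYP-D3(BJ)/def2-SVP in the gas phase: the exo meta path, -49.7 kcal/mol, and the endo meta path, -49.3 kcal/mol, and the endo ortho path, -49.1 kcal/mol, about the same; the exo ortho path, -47.6 kcal/mol.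

I go back to the transition states. C3 is the carbon with the chlorine. I compare its charge across the four paths. In rising order of the charge on C3 at the transition state: the endo ortho path, -0.14 e, and the exo ortho path, -0.14 e, about the same; the endo meta path, -0.11 e, and the exo meta path, -0.11 e, about the same.

Does the charge on C3 at the transition state go along with the barrier across these paths?

Among the four paths, in every pair that differs in both, the lower barrier in electronic energy above the separated molecules at ωB97M-V/def2-TZVP//B3LYP-D3(BJ)/def2-SVP in the gas phase goes with the more negative charge on C3 at the transition state.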